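Which bonds have to be made and broken, between which labelled atoms, in `FC(F)[C:6]#[N+:2][S-:9].N#CC[N:1]=[CH2:7]>>N#CC[N:1]1[S:9][N:2]=[C:6](C(F)F)[CH2:7]1`?

The step drawn here, read from left to right, is a 1,3-dipolar cycloaddition of a nitrile sulfide to an imine. This way round is one of two ways in which these two partners could add; calculation alone does not settle which way such partners take in an experiment.

C6-C7 and S9-N1 have to be made: these two bonds are new on the product side, and neither exists on the left. No bond is broken outright. C6-N2 is a triple bond on the left and a double bond on the right, and C7-N1 drops to a single bond. In the nitrile sulfide `FC(F)[C:6]#[N+:2][S-:9]`, C6 carries a difluoromethyl group, N2 carries the formal positive charge, and S9 is the terminal atom with the formal negative charge. In the imine `[CH2:7]=[N:1]CC#N`, C7 is a methylene end with two hydrogens, and N1 carries a cyanomethyl group. C6 and S9 are the two ends of the nitrile sulfide, and each takes one end of the imine: C6 takes C7, and S9 takes N1. The product `N#CC[N:1]1[CH2:7][C:6](C(F)F)=[N:2][S:9]1` is one neutral molecule with a five-membered ring of two carbons, two nitrogens and one sulfur. In it, S9 stands between N1 and N2, and C7 stands between C6 and N1. The formal charges of the left side are absent from the right side.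

Electronic energies in the gas phase are used throughout; only the level of the energy changes: the geometries are those of B3LYP-D3(BJ)/def2-SVP; reaction energies are differences between the separate, relaxed molecules of the two sides. At B3LYP-D3(BJ)/def2-SVP this step's reaction energy is -37.9 kcal/mol; at ωB97M-V/def2-TZVP it is -47.0 kcal/mol: the reaction energy shifts by -9.1 kcal/mol. Within the class, over 69 counted steps, the median shift is -5.4 kcal/mol, with eight of ten between -6.8 kcal/mol and -4.4 kcal/mol; this step is not among those counted; it lies under that span. For a further step of this class, the reaction energy at ωB97M-V/def2-TZVP is estimated as the one at B3LYP-D3(BJ)/def2-SVP less 5.4 kcal/mol; the margin is 1.4 kcal/mol, as far as that span reaches from the median; what the margin covers is the shift's spread among the counted steps, not the error of either level. Applied to this step, the rule turns -37.9 kcal/mol into -43.3 kcal/mol (less 5.4 kcal/mol), against -47.0 kcal/mol at ωB97M-V/def2-TZVP; 3.7 kcal/mol apart, outside the margin.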